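Let us begin with what the forecaster could see: the two structures, the bonds that change, the level, the medium and the question, and not one number of the calculation. We write the reaction on the board as it was drawn: `C=C[N:8]=[N+:6]=[N-:1].CC(C)OC[C:4]#[CH:3]>>C=C[n:8]1[n:6][n:1][c:4](COC(C)C)[cH:3]1`. The step drawn here, read from left to right, is a 1,3-dipolar cycloaddition of an azide to an alkyne. Partner A is `C=C[N:8]=[N+:6]=[N-:1]`, which bears N1, N6 and N8, and partner B is `[CH:3]#[C:4]COC(C)C`, which bears C3 and C4.

Let us read the drawing slowly. N8 is the azide nitrogen that carries the vinyl group, N6 is the central nitrogen, and N1 is the terminal one. C3 is the alkyne carbon that carries its hydrogen, and C4 is the alkyne carbon that carries the alkoxymethyl group. Two new bonds form, N8-C3 and N1-C4. The product is a five-membered ring of three nitrogens and two carbons, with the vinyl group on one nitrogen and the alkoxymethyl group on one carbon.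

From this drawing alone the forecaster has three things to settle: the height of the barrier, the lengths of the two forming bonds at the transition state, and the look of that transition state.

The forecaster reasoned that neither partner was strongly polarized. It concluded that the frontier-orbital gap should be large, and it expected the barrier to reflect that gap. The forecaster expected both new bonds to form in the same transition state, and it reasoned that two unsymmetrical partners should give two different lengths. It thought that the terminal carbon C3 should be the more electrophilic site toward N8, and it expected N8-C3 to be the shorter bond. It expected N1-C4 to be the longer one, with the alkoxymethyl group on C4 in the way. The forecaster pictured both bonds still far from formed at the saddle point and the alkyne only starting to bend. It concluded that the transition state would be early.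

Now we turn to the optimised saddle point and take the new bonds one at a time. The structure has an N8-C3 distance of 2.21 Å at the transition state. The forecast of 2.15 Å for N8-C3 is 0.06 Å shorter than the calculated value and counts as a hit. Next comes an N1-C4 distance of 2.16 Å, and the forecast of 2.30 Å for N1-C4 is 0.14 Å longer than the calculated value and counts as a hit. N1-C4 at the transition state, 2.16 Å, is shorter than N8-C3, 2.21 Å. At the other extreme, the calculation has an N8-C3 distance of 1.37 Å at the product end of the path and an N1-C4 distance of 1.37 Å.

Lengths give us distances only, and for the bonding we need a convention: bond orders are Wiberg bond orders in the IAO basis and charges are IAO charges, at B3LYP-D3(BJ)/def2-SVP. On the new bonds we read N8-C3 with a bond order of 0.27 at the transition state and N1-C4 with a bond order of 0.30. Inside the partners, the saddle point carries N6-N1 with a bond order of 2.12 and C3-C4 with a bond order of 2.53. The two forming bonds have made 22% of their change in bond order on average. The blind forecast that the transition state would be early holds: the transition state is early. At the transition state, N1-C4 and N8-C3 are about equally far along, and along the path the bonds change in one stage. Between the two molecules, partner A has taken up 0.04 e of charge at the transition state, and partner B has given up 0.04 e of charge at the transition state.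

That leaves the energies. Here the level is ωB97M-V/def2-TZVP//B3LYP-D3(BJ)/def2-SVP in the gas phase, energies are told in electronic energy and a barrier is measured from the separated molecules, save where something else is named. Over the whole step the calculation gives a reaction energy of -73.9 kcal/mol at ωB97M-V/def2-TZVP//B3LYP-D3(BJ)/def2-SVP in the gas phase, in electronic energy, between the separate, relaxed molecules of the two sides.

Next we ask what each partner pays to reach its saddle-point shape. The electronic distortion energy of partner B at B3LYP-D3(BJ)/def2-SVP in the gas phase, 6.7 kcal/mol, is smaller than that of partner A, 18.4 kcal/mol. The 18.4 kcal/mol of electronic energy to distort partner A, the 6.7 kcal/mol of electronic energy to distort partner B and the electronic interaction energy of -12.3 kcal/mol between them add up to the barrier of 12.8 kcal/mol in electronic energy above the separated molecules at B3LYP-D3(BJ)/def2-SVP in the gas phase.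

We can also wrap the molecules in a continuum and look again. At B3LYP-D3(BJ)/def2-SVP, in electronic energy, a conductor-like polarizable continuum model of acetonitrile in place of the gas phase raises the barrier, counted from the separated molecules, by 1.7 kcal/mol. At B3LYP-D3(BJ)/def2-SVP, in electronic energy, the SMD (solvation model based on density) continuum model of toluene in place of the gas phase moves the barrier, counted from the separated molecules, by 0.5 kcal/mol: the two values count as about the same.

Last we come to the barrier itself, method by method. One set of structures, the saddle point and the minima on both sides as optimised at B3LYP-D3(BJ)/def2-SVP, gives a barrier in electronic energy above the separated molecules in the gas phase of 12.8 kcal/mol at B3LYP-D3(BJ)/def2-SVP, 16.6 kcal/mol at B3LYP-D3(BJ)/def2-TZVP, 19.5 kcal/mol at M06-2X/6-311+G(d,p), 17.2 kcal/mol at ωB97X-D/def2-SVP and 19.2 kcal/mol at ωB97M-V/def2-TZVP. The blind forecast of 24.0 kcal/mol for the barrier in electronic energy above the separated molecules at ωB97M-V/def2-TZVP//B3LYP-D3(BJ)/def2-SVP in the gas phase lies 4.8 kcal/mol over the calculated value.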